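`C[C:6]1=[C:3](C(F)F)[CH2:9]O[CH2:8]1`

Look at the ring as it is drawn. It has five atoms: C6, C3, C9, the oxygen and C8. The oxygen stands between C8 and C9, so both of these carbons are bonded to it, and each of them carries two hydrogens. Let H9 be a hydrogen on C9 and H8 a hydrogen on C8. Now check the neighbours. C9 is joined to C3, which bears the difluoromethyl group, and C8 is joined to C6, which bears the methyl group. C3 and C6 share the ring's double bond. The step as drawn is `C[C:6]1=[C:3](C(F)F)[CH2:9]O[CH2:8]1>>C[c:6]1[c:3](C(F)F)[cH:9]o[cH:8]1.[H][H]`. The step drawn here, read from left to right, is a loss of dihydrogen from a five-membered ring (a 1,4-elimination across the ring).

Compare the two sides and you can name the drawn changes. H9-H8 forms, H9-C9 breaks and C8-H8 breaks, which leaves C9 and C8 with one hydrogen each. Inside the ring, C9-C3 gains double-bond character, C6-C8 gains double-bond character and C3-C6 drops to a single bond. The difluoromethyl and methyl groups stay on C3 and C6. So you have two carbon-hydrogen bonds to break and one new bond between the two hydrogens. What you want from the calculation is the height of the climb, the position of the transition state, and the way the two breaking bonds relate to each other.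

Two conventions now. For the energies that come, barriers are counted from the minimum at the reactant end of the path; unless something else is named they are given in electronic energy, in the gas phase, at B3LYP-D3(BJ)/def2-SVP. For the bonds you are about to follow, bond orders are Wiberg bond orders in the IAO basis.

Keep your eye on H9-H8, H9-C9 and C8-H8 as you go. In the calculation, at 28% of the stretch of the path in which the bonds change the electronic energy at B3LYP-D3(BJ)/def2-SVP in the gas phase is 49.4 kcal/mol above the minimum at the reactant end of the path, with H9-H8 at 1.21 Å (bond order 0.26), H9-C9 at 1.40 Å (0.62), C8-H8 at 1.41 Å (0.61).

Where does the transition state lie? The transition state comes at 38% of the stretch of the path in which the bonds change. How high is it? You get a barrier in electronic energy above the minimum at the reactant end of the path at B3LYP-D3(BJ)/def2-SVP in the gas phase that comes to 52.3 kcal/mol, and beside it a barrier in electronic energy above the minimum at the reactant end of the path at ωB97M-V/def2-TZVP//B3LYP-D3(BJ)/def2-SVP in the gas phase that comes to 55.5 kcal/mol. How far have the three bonds come there? The three forming and breaking bonds have made 48% of their change in bond order at the transition state, on average: by that measure (under 40% early, over 60% late) it is central; where it lies on the way, in per cent of the stretch, is another measure.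

The path has a single stage. Do H9-C9 and C8-H8 change together or one after the other? Along the path C8-H8 and H9-C9 change together. And which of the two has come further at the transition state? At the transition state, C8-H8 and H9-C9 are about equally far along.

Now return to the two hydrogens. Look again at H9-H8: at 51% of the stretch of the path in which the bonds change the electronic energy at B3LYP-D3(BJ)/def2-SVP in the gas phase is 48.7 kcal/mol above the minimum at the reactant end of the path, with H9-H8 at 0.90 Å (bond order 0.64), H9-C9 at 1.64 Å (0.27), C8-H8 at 1.65 Å (0.27).

The point at 51% of that stretch is not the path's end: its energy stands 36.6 kcal/mol above the minimum at the product end of the path. For the whole step, you have a reaction energy of 12.1 kcal/mol in electronic energy between the minima at the two ends of the path at B3LYP-D3(BJ)/def2-SVP in the gas phase.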